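Let us start with what the forecaster could see: the structures, the bonds that change, the level, the medium and what was asked. It could see no number of the calculation. We will keep the numbers off the board for a while too, and begin by drawing what it had.

Partner A is `C[CH:7]=[C:8]=O`, which bears C7 and C8, and partner B is `[O:4]=[CH:5]c1cccs1`, which bears O4 and C5. Partner A carries a methyl group on C7, and C8 is the central carbon of a cumulated chain, double-bonded to C7 and to its own oxygen. Partner B is an aldehyde, with C5 double-bonded to O4 and joined to a thienyl ring at the ring carbon next to sulfur. The drawn product holds a four-membered ring with one oxygen in it. The new bonds are C7-C5 and C8-O4, and C7-C8 and C5-O4 each drop to a single bond. The methyl group stays on C7 and the thienyl group stays on C5.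

Now we follow the forecaster. It reasoned that C8 would be a strongly electrophilic cumulated carbon. It expected the lone pair on O4 to reach toward C8 first, with the contact between C7 and C5 trailing behind. The forecaster concluded that C8-O4 would be considerably advanced at the transition state and that C7-C5 would still be long. The forecaster judged the average of the two bonds to be neither clearly reactant-like nor clearly product-like, and it concluded that the transition state would be central. On the height of the barrier, the forecaster reasoned that the reaction would have to pay for disrupting the carbonyl pi bond of partner B and the cumulated chain of partner A, with nothing present to activate either. It thought that bringing two molecules together would add a further cost in entropy. It also thought that the thienyl group would ease the climb through conjugation with C5.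

Let us now take the calculation, one question at a time, and begin with the carbon-carbon contact. The optimised structure has C7-C5 measuring 2.56 Å at the transition state. The forecast of 2.45 Å for C7-C5 is 0.11 Å shorter than the calculated value and counts as a hit. At the oxygen end of the new ring, the calculation has C8-O4 measuring 1.62 Å. The forecast of 1.75 Å for C8-O4 is 0.13 Å longer than the calculated value and counts as a hit. The ring then finishes with C7-C5 measuring 1.56 Å at the product end of the path and C8-O4 measuring 1.37 Å.

Lengths alone leave open how far each bond has come, and for that question we need a measure: by bond order is meant the Wiberg bond order in the IAO basis, by charge the IAO charge, at B3LYP-D3(BJ)/def2-SVP. The forming bonds show a bond order of 0.22 for C7-C5 at the transition state and a bond order of 0.60 for C8-O4. The bonds drawn double in the partners show a bond order of 1.39 for C7-C8 and a bond order of 1.26 for C5-O4. We can write the same thing as progress: C7-C5 has made 23% of its change in bond order, and C8-O4 has made 57% of its change in bond order. On average the two forming bonds stand at 40% of their change in bond order, with a synchronicity of 0.57 at the transition state. The blind forecast that the transition state would be central does not hold: the transition state is early. Tracing the whole path on the board, along the path the bonds change in one stage, and along the path C8-O4 changes before C7-C5. Between the partners, partner A has taken up 0.07 e of charge at the transition state, and partner B has given up 0.07 e of charge at the transition state.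

That leaves the energies, and we fix our convention before writing any down: energies are given in free energy (harmonic, 1 atm) at PBE0-D3(BJ)/def2-SVP//B3LYP-D3(BJ)/def2-SVP in the gas phase, unless something else is named, and a barrier is counted from the separated molecules. For the whole step, we have a -19.2 kcal/mol reaction energy in free energy (harmonic, 1 atm) between the separate, relaxed molecules of the two sides at PBE0-D3(BJ)/def2-SVP//B3LYP-D3(BJ)/def2-SVP in the gas phase. Now the climb itself: the barrier in free energy (harmonic, 1 atm) above the separated molecules in the gas phase, always with the saddle point and the minima on both sides as optimised at B3LYP-D3(BJ)/def2-SVP, comes to 31.5 kcal/mol at B3LYP-D3(BJ)/def2-SVP, 31.1 kcal/mol at B3LYP-D3(BJ)/6-31G(d), 36.0 kcal/mol at M06-2X/6-31G(d), 39.1 kcal/mol at ωB97M-V/def2-TZVP and 29.9 kcal/mol at PBE0-D3(BJ)/def2-SVP. The blind forecast of 31.0 kcal/mol for the barrier in free energy (harmonic, 1 atm) above the separated molecules at PBE0-D3(BJ)/def2-SVP//B3LYP-D3(BJ)/def2-SVP in the gas phase lies 1.1 kcal/mol over the calculated value and counts as a hit.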